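`CC(C)[CH2:8][C@H:5](C)[O:7][CH:1]=[O:3]>>CC(C)/[CH:8]=[CH:5]/C.[O:7]=[CH:1][OH:3]`

`CO[CH2:8][C@@H:5](C)[O:7][CH:1]=[O:3]>>CO/[CH:8]=[CH:5]/C.[O:7]=[CH:1][OH:3]`

The two reactions drawn here belong to one class: read from left to right, each is an ester pyrolysis (syn elimination of an acid from a carboxylic or carbonic ester).

The isobutyl member and the methoxymethyl member share one core: each molecule is the formate ester of a secondary alcohol. C5 carries a methyl group and the ester oxygen O7, and O7 is joined to the formyl carbon C1, whose carbonyl oxygen is O3. In both reactions the H8-O3 bond forms, the H8-C8 bond breaks and the C5-O7 bond breaks. C8-C5 rises to a double bond, O7-C1 rises to a double bond and C1-O3 drops to a single bond. The reacting atoms form a ring of six atoms at the transition state.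

The change is the group on C5: isobutyl in one member, methoxymethyl in the other. The methylene carbon of that group is C8, itself a reacting atom, and the part that differs, an isopropyl group or a methoxy group, sits directly on C8. Each member gives formic acid; the other product is an alkene from the isobutyl member and an enol ether from the methoxymethyl member.

For either member a barrier is the height above the reactant at its lowest located minimum; which barrier is the lower is said only for gaps over 1.0 kcal/mol; the kind of energy and the level stay the same throughout: electronic energy, at B3LYP-D3(BJ)/def2-SVP; both media are asked on one set of geometries, optimised in the gas phase.

The isobutyl member comes to a barrier of 45.2 kcal/mol in the gas phase, the methoxymethyl member to one of 47.4 kcal/mol; the gap is 2.2 kcal/mol, and the lower barrier is the isobutyl member's.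

In a conductor-like polarizable continuum model of toluene the calculation gives 44.3 kcal/mol for the isobutyl member and 46.9 kcal/mol for the methoxymethyl member: the two lie 2.6 kcal/mol apart, and the isobutyl member has the lower barrier.

The change from the gas phase to the conductor-like model of toluene moves the isobutyl member's barrier by -0.9 kcal/mol and the methoxymethyl member's by -0.5 kcal/mol; the gap, the methoxymethyl member's barrier less the isobutyl member's, goes from +2.2 kcal/mol to +2.6 kcal/mol: a move of 0.4 kcal/mol.

For the 157 pairs counted in this class, which 169 reactions make up, the median size of a barrier's move is 0.4 kcal/mol, that of a gap's move 0.4 kcal/mol; 0.8 kcal/mol or less holds for eight of ten gaps; among the 105 pairs with a called gap in the gas phase the order is the same in the conductor-like model of toluene for 100, the other way round for none and too close to call for 5; this pair is one of those counted.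

Where a further pair of the class comes in, carry the gap over from the gas phase to the conductor-like model of toluene unchanged and allow 0.8 kcal/mol, which covers eight cases of ten; a barrier by itself moves by 0.4 kcal/mol in the median, no further than a gap (0.4 kcal/mol); these numbers are on the change of medium alone, not on how true the continuum model is.

For this pair the gap's move is 0.4 kcal/mol: within the 0.8 kcal/mol of eight in ten; the isobutyl member has the lower barrier in the gas phase and in the conductor-like model of toluene alike: the order holds.

How often such an estimate holds was counted on some computed cases of the class; for further cases it may hold less often.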